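Bonds to track in `CC[C:2](=[O:8])[CH:4]=[C:10]=[O:6].C[C:5]#[CH:9]>>CC[c:2]1[o:8][cH:9][c:5](C)[c:10](=[O:6])[cH:4]1`: O8-C9 and C10-C5 both form. As drawn, from left to right, this step is a [4+2] cycloaddition of an alpha-oxoketene with an alkyne to a 4H-pyran-4-one. Molecule `CC[C:2](=[O:8])[CH:4]=[C:10]=[O:6]` carries an ethyl group on the ketone carbon C2, whose oxygen is O8. C2 is joined to C4, a carbon with one hydrogen, and C4 is doubly bonded to C10, the central carbon of the ketene unit, which holds O6 by a double bond. The alkyne `C[C:5]#[CH:9]` has a methyl group on C5 and a hydrogen on C9. The reacting ends of the oxoketene are O8 and C10, the two ends of the chain O8, C2, C4, C10, and the alkyne carbons C9 and C5 bridge them. The product `CC[c:2]1[o:8][cH:9][c:5](C)[c:10](=[O:6])[cH:4]1` is a six-membered ring of O8, C9, C5, C10, C4 and C2, with the ethyl group on C2, the methyl group on C5 and O6 as the carbonyl oxygen on C10. Nothing breaks outright. O8-C2 drops to a single bond, C4-C10 drops to a single bond, C2-C4 rises to a double bond, and C9-C5 goes from the triple bond of the alkyne to a double bond. The geometries are those optimised in the gas phase, and a solvent model enters by single-point energies on them; as its zero a barrier has the separated molecules; the level is B3LYP-D3(BJ)/def2-SVP throughout, and the kind of energy is electronic. In the gas phase this step's barrier is 16.8 kcal/mol; in a conductor-like polarizable continuum model of acetonitrile it is 20.4 kcal/mol; the shift with the change of medium is +3.6 kcal/mol. In the class as counted, 277 steps, the same change of medium shifts the barrier by +2.6 kcal/mol in the median, and by +1.4 kcal/mol to +3.3 kcal/mol in eight of ten; this step, itself counted, lies above that span. Where a further step of this class comes in, add 2.6 kcal/mol to the value in the gas phase, and the result estimates that step's barrier in the conductor-like model of acetonitrile; the margin that goes with the estimate is 1.2 kcal/mol, the span's greatest distance from the median; the margin is on the shift alone, not on how true the continuum model is. On the present step 16.8 kcal/mol plus 2.6 kcal/mol comes out at 19.4 kcal/mol, while the conductor-like model of acetonitrile gives 20.4 kcal/mol, so that 1.0 kcal/mol lies between the two, inside the margin; with nothing added the gap would be 3.6 kcal/mol; a step past the span's end nearer the median may still be inside the margin, which goes by the longer side. This step's gas-phase barrier is better taken from ωB97M-V/def2-TZVP, which on the same geometries gives 25.5 kcal/mol.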